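`[CH:3]#[N+:8][CH2-:9].C[C:7](C(F)F)=[O:2]>>C[C@@:7]1(C(F)F)[CH:3]=[N:8][CH2:9][O:2]1`

`c1ccc([C:3]#[N+:8][CH2-:9])cc1.C[C:7](C(F)F)=[O:2]>>C[C@:7]1(C(F)F)[C:3](c2ccccc2)=[N:8][CH2:9][O:2]1`

One class holds both reactions shown: taken from left to right as drawn, either one is a 1,3-dipolar cycloaddition of a nitrile ylide to a carbonyl group.

Both the hydrogen member and the phenyl member start from one ketone, whose carbonyl carbon C7 carries a methyl group and a difluoromethyl group, with O2 as the carbonyl oxygen. Its partner on the left-hand side in each case is a nitrile ylide: C3 is joined by a triple bond to N8, which bears a formal positive charge, and N8 is joined to the methylene carbon C9, which bears a formal negative charge. The right-hand side of each reaction is one neutral molecule with a five-membered ring. Two bonds are new there: C3-C7 forms between the ylide end and the carbonyl carbon, and C9-O2 forms between the methylene end and the carbonyl oxygen. The ring runs from C7 through C3, N8, C9 and O2 back to C7. C7-O2 drops to a single bond, the triple bond at C3 is a double bond on the right-hand side, and both formal charges are gone. The one group that is changed is the substituent on C3: a hydrogen atom in the hydrogen member, a phenyl ring in the phenyl member. On the left-hand side that group stands on C3, an atom whose bonds change; on the right-hand side it stands on the same atom, now a ring member bonded to C7 and doubly bonded to N8.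

A reaction energy is, for both members, the difference between the separate, relaxed molecules of the two sides, left-hand side subtracted from right-hand side; the four reaction energies are computed at B3LYP-D3(BJ)/def2-SVP for the gas phase; two reaction energies within 1.0 kcal/mol of each other are too close to call; otherwise the more negative one is named as the lower; reactants and products keep the structures optimised at B3LYP-D3(BJ)/def2-SVP, where their harmonic frequencies are computed as well; each free energy is that of ideal gases at 1 atm and 298.15 K; where two molecules become one, the free motion of two is traded for vibration in one, and the entropy so lost puts the reaction energy in free energy above the electronic one.

The reaction energies in electronic energy are -57.2 kcal/mol (the hydrogen member) and -58.6 kcal/mol (the phenyl member): the phenyl member is lower in reaction energy by 1.4 kcal/mol.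

Taken in free energy, the reaction energy is -37.6 kcal/mol in the hydrogen member's case and -37.8 kcal/mol in the phenyl member's; with a difference of 0.2 kcal/mol no lower member is named.

The difference, the phenyl member's reaction energy less the hydrogen member's, is itself a reaction energy: that of a formal exchange, the phenyl member's reaction run forwards and the hydrogen member's run backwards.

The step from electronic energy to free energy changes the reaction energy of the hydrogen member by +19.6 kcal/mol and that of the phenyl member by +20.8 kcal/mol; the difference reads -1.4 kcal/mol in electronic energy and -0.2 kcal/mol in free energy and so changes by 1.2 kcal/mol.

For this class the count runs over 38 pairs, which draw on 39 reactions: one reaction energy shifts by 19.7 kcal/mol and a pair's difference by 0.6 kcal/mol (median sizes); in eight pairs out of ten the difference changes by 0.8 kcal/mol at most; of 26 pairs with a lower member in electronic energy, that member is still the lower in free energy in 20, the other one in none, and the call is too close in 6; this pair was itself counted for the class.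

Looking ahead to the next pair of this class, the difference in electronic energy is kept as the estimate in free energy, with 0.8 kcal/mol either way covering eight cases out of ten; in 20 of the 26 ranked pairs the lower member stays the same; one reaction energy alone shifts by 19.7 kcal/mol in the median, at least double the 0.6 kcal/mol of a difference; what is measured is the change of the kind of energy, not the error of the harmonic treatment.

This pair's own difference changes by 1.2 kcal/mol between the two settings, outside the rule's 0.8 kcal/mol; the ranking that can be given in electronic energy, with the phenyl member lower, is too close to call in free energy.

How often such an estimate holds was counted on some computed cases of the class; for further cases it may hold less often.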